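Two bonds form and two break in `Oc1ccc(-[c:3]2nc[cH:9][n:5][n:7]2)cc1.CS[C:6]#[CH:1]>>CS[c:6]1[cH:9]cn[c:3](-c2ccc(O)cc2)[cH:1]1.[N:5]#[N:7]`: C3-C1 and C9-C6 are the new bonds, and C3-N7 and N5-C9 are the ones that break. Read the ring of `Oc1ccc(-[c:3]2nc[cH:9][n:5][n:7]2)cc1` with me. It has six atoms. Start at C3, which carries the hydroxyphenyl group, and walk round: N7, then N5, then C9, then a further carbon and a nitrogen, and you are back at C3. You can see that C3 and C9 are the two ring atoms that take up the new bonds, and that N7 and N5, the atoms they must let go, are bonded to each other.

Now the other partner, `[CH:1]#[C:6]SC`. It has a carbon-carbon triple bond with hydrogen on C1 and the methylthio group on C6. C1 bonds to C3 and C6 bonds to C9. The new ring, in `CS[c:6]1[cH:9]cn[c:3](-c2ccc(O)cc2)[cH:1]1`, has six atoms again, one of them nitrogen, with the methylthio group on C6 and the hydroxyphenyl group on C3. N5 and N7 leave as `N#N`.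

So what kind of step are you looking at? The step drawn here, read from left to right, is a Diels-Alder reaction of a triazine or pyridazine with an alkyne in which dinitrogen leaves in the same kinetic step. From the saddle point the path followed at this level leads down to the aromatic ring and dinitrogen and passes the bicyclic adduct's geometry without stopping at a minimum.

You need two conventions for what comes next. Unless something else is named, an energy here is an electronic energy at B3LYP-D3(BJ)/def2-SVP in the gas phase and a barrier is counted from the complex of the two partners. Bond orders are Wiberg bond orders in the IAO basis.

Put your eye on the atom pairs C3 and C1, C9 and C6, and on the ring bonds C3-N7 and N5-C9. In the calculation, 1% of the way along the stretch of the path in which the bonds change, the electronic energy at B3LYP-D3(BJ)/def2-SVP in the gas phase lies 16.8 kcal/mol above the complex of the two partners; C3-C1 measures 2.48 Å (bond order 0.09), C9-C6 measures 2.47 Å (0.09), C3-N7 measures 1.36 Å (1.33), N5-C9 measures 1.34 Å (1.42).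

Where does the transition state lie? The transition state lies at 15% of the stretch of the path in which the bonds change. How high does it stand? The calculation gives a 25.6 kcal/mol barrier at B3LYP-D3(BJ)/def2-SVP in the gas phase, in electronic energy, above the complex of the two partners. Beside it stands a 26.7 kcal/mol barrier at ωB97M-V/def2-TZVP//B3LYP-D3(BJ)/def2-SVP in the gas phase, in electronic energy, above the complex of the two partners.

How far have the four bonds moved at that saddle point? At the transition state the four forming and breaking bonds stand, on average, at 21% of their change in bond order; under 40% counts as early and over 60% as late, so it is early; the per cent of the stretch measures something else, the place on the way. Are C9-C6 and C3-C1 level with each other there? At the transition state, C9-C6 and C3-C1 are about equally far along. And what about the two ring bonds, C3-N7 and N5-C9? N5-C9 and C3-N7 are about equally far along at the transition state.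

Do the new bonds and the breaking bonds change together or one after the other? Along the path C3-N7 lags behind C3-C1, and along the path C9-C6 changes before N5-C9. The path runs in two stages through a single transition state, with no minimum between them.

Now look at the same four labels once again, C3-C1 and C9-C6 beside C3-N7 and N5-C9. On the calculated path, 25% of the way along the stretch of the path in which the bonds change, the electronic energy at B3LYP-D3(BJ)/def2-SVP in the gas phase lies 15.6 kcal/mol above the complex of the two partners; C3-C1 measures 1.96 Å (bond order 0.63), C9-C6 measures 1.85 Å (0.71), C3-N7 measures 1.44 Å (1.04), N5-C9 measures 1.44 Å (1.06). At 25% of that stretch the path is not yet at its end: the energy there lies 110.7 kcal/mol above the minimum at the product end of the path. The step comes out with a reaction energy of -95.1 kcal/mol at B3LYP-D3(BJ)/def2-SVP in the gas phase, in electronic energy, between the minima at the two ends of the path.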